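In `C[SiH:9](C)[C@@H:7]1[CH:2]=[CH:5][CH:4]=[C:1]1C(F)(F)F>>C[SiH:9](C)[C@H:2]1[CH:7]=[C:1](C(F)(F)F)[CH:4]=[CH:5]1`, one bond has to be made and one broken: Si9-C2 forms and Si9-C7 breaks. The silyl group starts on C7, a ring carbon joined to C2 and C1, and ends on C2. The trifluoromethyl group stays on C1 throughout. The ring has five atoms on both sides: C7, C2, C5, C4 and C1.

What has to happen to the double bonds? On the left they lie at C2-C5 and C4-C1, on the right at C7-C1 and C5-C4. So C7-C1 rises to a double bond and C5-C4 rises to a double bond, and C2-C5 drops to a single bond and C4-C1 drops to a single bond.

The step drawn here, read from left to right, is a [1,5]-sigmatropic shift of a silyl group around a cyclopentadiene ring.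

A sceptic stops here and asks what any number for this step is worth. The saddle point and the minima on both sides were optimised at B3LYP-D3(BJ)/def2-SVP, and every other level named below is a single point on those geometries. How high does the saddle point stand above the reactant? What becomes of that number when the energy is taken at another level on the same structures? And how do the two ends of the step stand to one another?

One convention has to be fixed before any energy: barriers are counted from the reactant at its lowest located minimum; unless something else is named they are given in electronic energy, in the gas phase, at B3LYP-D3(BJ)/def2-SVP. The anchor comes from the optimised structures themselves, with a barrier of 14.2 kcal/mol in electronic energy above the reactant at its lowest located minimum at B3LYP-D3(BJ)/def2-SVP in the gas phase.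

Is that figure tied to the level that made the geometry? The first single point to ask about gives a barrier of 14.6 kcal/mol in electronic energy above the reactant at its lowest located minimum at B3LYP/def2-SVP//B3LYP-D3(BJ)/def2-SVP in the gas phase. What of the basis set? A second basis set brings a barrier of 13.9 kcal/mol in electronic energy above the reactant at its lowest located minimum at B3LYP-D3(BJ)/def2-TZVP//B3LYP-D3(BJ)/def2-SVP in the gas phase. What of the functional? Another functional with the original basis set yields a barrier of 11.9 kcal/mol in electronic energy above the reactant at its lowest located minimum at PBE0-D3(BJ)/def2-SVP//B3LYP-D3(BJ)/def2-SVP in the gas phase. A third functional, still with that basis set, has a barrier of 14.2 kcal/mol in electronic energy above the reactant at its lowest located minimum at ωB97X-D/def2-SVP//B3LYP-D3(BJ)/def2-SVP in the gas phase. The closing level changes functional and basis set at once, and there the calculation has a barrier of 12.5 kcal/mol in electronic energy above the reactant at its lowest located minimum at ωB97M-V/def2-TZVP//B3LYP-D3(BJ)/def2-SVP in the gas phase.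

Now the reaction energies, taken in the same sequence. The calculation starts from a reaction energy of 2.1 kcal/mol in electronic energy between the separate, relaxed molecules of the two sides at B3LYP-D3(BJ)/def2-SVP in the gas phase. Next stands a reaction energy of 1.5 kcal/mol in electronic energy between the separate, relaxed molecules of the two sides at B3LYP/def2-SVP//B3LYP-D3(BJ)/def2-SVP in the gas phase. The second basis set has a reaction energy of 0.6 kcal/mol in electronic energy between the separate, relaxed molecules of the two sides at B3LYP-D3(BJ)/def2-TZVP//B3LYP-D3(BJ)/def2-SVP in the gas phase. Then comes a reaction energy of 1.4 kcal/mol in electronic energy between the separate, relaxed molecules of the two sides at PBE0-D3(BJ)/def2-SVP//B3LYP-D3(BJ)/def2-SVP in the gas phase. The third functional carries a reaction energy of 1.6 kcal/mol in electronic energy between the separate, relaxed molecules of the two sides at ωB97X-D/def2-SVP//B3LYP-D3(BJ)/def2-SVP in the gas phase. The closing entry is a reaction energy of 0.5 kcal/mol in electronic energy between the separate, relaxed molecules of the two sides at ωB97M-V/def2-TZVP//B3LYP-D3(BJ)/def2-SVP in the gas phase.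

What remains to be asked is how far each barrier stands from the one at the level that made the geometry, again in the same sequence. Going from B3LYP-D3(BJ)/def2-SVP to B3LYP/def2-SVP//B3LYP-D3(BJ)/def2-SVP, in electronic energy in the gas phase, moves the barrier, counted from the reactant at its lowest located minimum, by 0.4 kcal/mol, which counts as about the same. For the second basis set, going from B3LYP-D3(BJ)/def2-SVP to B3LYP-D3(BJ)/def2-TZVP//B3LYP-D3(BJ)/def2-SVP, in electronic energy in the gas phase, moves the barrier, counted from the reactant at its lowest located minimum, by 0.3 kcal/mol, which counts as about the same. For the next functional, going from B3LYP-D3(BJ)/def2-SVP to PBE0-D3(BJ)/def2-SVP//B3LYP-D3(BJ)/def2-SVP, in electronic energy in the gas phase, lowers the barrier, counted from the reactant at its lowest located minimum, by 2.3 kcal/mol. With the third functional, going from B3LYP-D3(BJ)/def2-SVP to ωB97X-D/def2-SVP//B3LYP-D3(BJ)/def2-SVP, in electronic energy in the gas phase, moves the barrier, counted from the reactant at its lowest located minimum, by 0.0 kcal/mol, which counts as about the same. For the level that changes both, going from B3LYP-D3(BJ)/def2-SVP to ωB97M-V/def2-TZVP//B3LYP-D3(BJ)/def2-SVP, in electronic energy in the gas phase, lowers the barrier, counted from the reactant at its lowest located minimum, by 1.8 kcal/mol.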